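`C[C:6]1=[C:8](Br)[C@H:3]2CC[C@@H:9]1[C:1]2=[O:7]>>C[C:6]1=[CH:9]CC[CH:3]=[C:8]1Br.[C-:1]#[O+:7]`

`C[C:6]1=[C:8](c2cccc(F)c2)[C@@H:3]2CC[C@H:9]1[C:1]2=[O:7]>>C[C:6]1=[CH:9]CC[CH:3]=[C:8]1c1cccc(F)c1.[C-:1]#[O+:7]`

Read from left to right, both reactions drawn here are of one class: each is a cheletropic loss of carbon monoxide from a cyclic ketone to a diene.

In the bromo member and the 3-fluorophenyl member alike, the reactant has one skeleton: a six-membered carbocycle spanned by a one-atom bridge, and that bridge is a ketone carbonyl group. The carbonyl carbon C1, double-bonded to O7, joins the two bridgehead carbons C3 and C9, each of which carries one hydrogen. Two routes of the six-membered ring link these bridgeheads. One is a chain of two methylene groups. The other runs through C8 and C6, which share a carbon-carbon double bond; C8 is attached to C3, and C6 is attached to C9 and carries a methyl group.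

In both members, C3-C1 breaks and C9-C1 breaks, and no bond forms between atoms that were apart. As drawn, C3-C8 rises to a double bond, C6-C9 rises to a double bond and C8-C6 drops to a single bond, while C1-O7 rises to a triple bond.

The one group that differs stands on C8: a bromine atom in the bromo member, and a 3-fluorophenyl group, attached through a ring carbon, in the 3-fluorophenyl member. C8 is an end of neither breaking bond; it is attached directly to C3, which is.

The products of each reaction are carbon monoxide and a six-membered ring diene that retains the methyl group and the group on C8.

No lower barrier is named where the two lie within 1.0 kcal/mol; a barrier means, for both members, the height above the reactant at its lowest located minimum; electronic energy and the level B3LYP-D3(BJ)/def2-SVP apply to every barrier here; one set of geometries, from the gas phase, serves both media.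

In the gas phase one finds a barrier of 35.6 kcal/mol for the bromo member and of 36.5 kcal/mol for the 3-fluorophenyl member; the gap, 0.9 kcal/mol, is too close to call.

For the bromo member the barrier in a conductor-like polarizable continuum model of toluene is 36.5 kcal/mol, for the 3-fluorophenyl member it is 37.7 kcal/mol; the gap is 1.2 kcal/mol, and the lower barrier is the bromo member's.

Between the gas phase and the conductor-like model of toluene the two barriers move by +0.9 kcal/mol (the bromo member) and +1.2 kcal/mol (the 3-fluorophenyl member); the gap between the two, counted as the 3-fluorophenyl member's barrier less the bromo member's, changes from +0.9 kcal/mol to +1.2 kcal/mol, by 0.3 kcal/mol.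

Taking the counted pairs of the class together, 320 pairs of 264 reactions, 1.1 kcal/mol is the median size of a barrier's move and 0.1 kcal/mol that of a gap's; eight of ten gaps move by 0.3 kcal/mol or less; among the 131 pairs with a called gap in the gas phase the order is the same in the conductor-like model of toluene for 122, the other way round for none and too close to call for 9; the count takes in this pair too.

Where a further pair of the class comes in, what the gap is in the gas phase serves as the estimate in the conductor-like model of toluene, and eight of ten stay within 0.3 kcal/mol of that; the barriers themselves move at least twice as far: 1.1 kcal/mol in the median against 0.1 kcal/mol; these numbers are on the change of medium alone, not on how true the continuum model is.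

This pair's gap moves by 0.3 kcal/mol, within the allowance of 0.3 kcal/mol; the order of the two is too close to call in the gas phase and called in the conductor-like model of toluene, with the bromo member the lower.

How often such an estimate holds was counted on some computed cases of the class; for further cases it may hold less often.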